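The bonds to be made and broken, read from `O[CH:3]=[O:1].C[CH:7]1C[NH:6]1>>C[CH:7]1C[NH:6][CH:3](O)[O:1]1`, are these: N6-C3 forms, C7-O1 forms, C7-N6 breaks, and C3-O1 drops to a single bond. Its class: steps of two public data sets, computed anew, in which bonds between the same elements form, break and change their order in the same pattern. One reactant is formic acid, `O[CH:3]=[O:1]`. Its carbon C3 bears one hydrogen, a hydroxyl group and the doubly bonded oxygen O1. The other reactant is methylaziridine, `C[CH:7]1C[NH:6]1`, a three-membered ring of N6, C7 and an unlabelled methylene carbon. N6 carries one hydrogen, and C7 carries one hydrogen and the methyl group. The two remaining ring bonds, from the methylene carbon to N6 and to C7, stay in place. Two atoms of each reactant take part: C3 and O1 of the acid, N6 and C7 of the ring. The hydroxyl group on C3 and the methyl group on C7 are bystanders in the drawn change, and no hydrogen changes its atom. Every atom on both sides is formally neutral, and all atoms of the two reactants end up in the one product. The product, `C[CH:7]1C[NH:6][CH:3](O)[O:1]1`, holds a five-membered oxazolidine ring of O1, C3, N6, the methylene carbon and C7. C3 now bears its hydrogen, the hydroxyl group, O1 and N6 through four single bonds. O1 links C3 to C7; C7 bears the methyl group, its hydrogen, O1 and the methylene carbon; N6 bears its hydrogen, C3 and the methylene carbon. Geometries from B3LYP-D3(BJ)/def2-SVP; on them electronic energies in the gas phase, barriers from the separated molecules. The barrier of this step: 51.5 kcal/mol at B3LYP/def2-SVP; 46.6 kcal/mol at B3LYP-D3(BJ)/def2-SVP; the move, -4.9 kcal/mol. The 121 steps of its class computed alike show -5.4 kcal/mol in the median for that change, eight of ten between -7.3 kcal/mol and -4.1 kcal/mol: this step lies inside that span. A next step of this class computed alike: its barrier at B3LYP/def2-SVP plus the class's median, give or take 1.9 kcal/mol, is what to expect at B3LYP-D3(BJ)/def2-SVP: it held in eight of ten or more of these steps. This step's own sum, 46.1 kcal/mol, misses its barrier at B3LYP-D3(BJ)/def2-SVP by 0.5 kcal/mol: within the allowance; taken as it is, the barrier at B3LYP/def2-SVP misses that at B3LYP-D3(BJ)/def2-SVP by 4.9 kcal/mol; this step is itself among the 121 steps counted.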